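`CCOC(=O)[C:3](COC/[CH:7]=[CH:2]/[CH:4]=[CH2:5])=[CH2:9]`

An ethyl ester group and a methylene carbon of an ether tether sit on C3 in the reaction `CCOC(=O)[C:3](COC/[CH:7]=[CH:2]/[CH:4]=[CH2:5])=[CH2:9]>>CCOC(=O)[C@:3]12COC[C@@H:7]1[CH:2]=[CH:4][CH2:5][CH2:9]2`. The step drawn here, read from left to right, is an intramolecular Diels-Alder reaction.

The reactant is a single open-chain molecule that holds both reacting units. One unit is an alkene with C9 and C3 as its two carbons. C9 is a methylene end with no substituent, while C3 carries the carbonyl carbon of the ester group directly and also the tether. The other unit is a conjugated diene, a chain of four carbons running from C7 through C2 and C4 to C5, with a double bond at each end of the chain. C5 is a methylene end, C2 and C4 each carry one hydrogen and no other group, and C7 carries one hydrogen and the tether. The tether runs from C3 through a methylene carbon, an oxygen and a second methylene carbon to C7, so three atoms link the two units. As drawn, the tether and C4 stand on opposite sides of the double bond between C7 and C2.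

Two bonds form: C5-C9 forms between the two methylene ends, and C7-C3 forms between the tethered carbon of the diene and the substituted carbon of the alkene. No bond breaks. C9-C3 drops to a single bond, C5-C4 drops to a single bond, C2-C7 drops to a single bond, and C4-C2 rises to a double bond. No bond to the ether oxygen or to the ester group changes.

Reactant and product are isomers. The product is bicyclic: a six-membered carbocycle with one double bond, fused to a five-membered cyclic ether. The new C7-C3 bond is the bond shared by the two rings, and C3 now bears the ester group and no hydrogen.

Both barriers count from the reactant at its lowest located minimum, at B3LYP-D3(BJ)/def2-SVP, with geometries and harmonic frequencies of that level, as an ideal gas at 298.15 K and 1 atm; in this class one molecule passes through the saddle point. The Gibbs free energy of activation is the electronic barrier plus the changes in zero-point energy and thermal enthalpy, plus the entropy term, which is minus the temperature times the change in entropy. A correction of +4.6 kcal/mol leads from 19.4 kcal/mol in electronic energy to 24.0 kcal/mol in free energy. The entropy term alone comes to +5.0 kcal/mol: a single molecule keeps its translation and nearly all its rotation on the way to the saddle point. Over 338 counted reactions of the class: a median of +4.1 kcal/mol, +2.8 kcal/mol to +5.1 kcal/mol for four in five; here it lies inside that range. Adding 4.1 kcal/mol to the electronic barrier of each of these reactions gave the one in free energy to within 1.3 kcal/mol in at least four cases in five: the margin to keep. Here: 23.5 kcal/mol by the sum, 24.0 kcal/mol by the calculation: 0.5 kcal/mol apart, inside the margin.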